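Before any energy, take what the drawing settles. In `COC(=O)[C:1]1=[C:5](c2cccc(F)c2)[N:8](C)[C:3](=[O:6])[C:10]1=[O:7]` a five-membered ring runs through C1, C5, N8, C3 and C10. C1 carries the ester group, N8 a methyl group, and C3 and C10 are both carbonyl carbons. The group that varies sits on C5: a 3-fluorophenyl ring in one member, a trifluoromethyl group in the other. The step of the 3-fluorophenyl member, with labels: `COC(=O)[C:1]1=[C:5](c2cccc(F)c2)[N:8](C)[C:3](=[O:6])[C:10]1=[O:7]>>COC(=O)[C:1](/[C:5](c1cccc(F)c1)=[N:8]/C)=[C:10]=[O:7].[C-:3]#[O+:6]`. Two bonds break, N8-C3 and C3-C10, and C3 leaves with O6 as carbon monoxide. N8-C5 rises to a double bond, C1-C5 drops to a single bond, C10-C1 rises to a double bond and C3-O6 rises to a triple bond. C5 stands in neither breaking bond, but it is bonded to N8, which loses its bond to C3.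

What could a group on C5 be expected to do to this step? The forecaster pictured C5 at the transition state with a partly formed imine bond and a partly broken alkene bond. It reasoned that an aryl ring on C5 would conjugate with both and smooth the redistribution of electrons. It argued that a trifluoromethyl group would offer no conjugation and would only pull electron density from C5. The forecaster mistakenly expected this to discourage the nitrogen from pushing its lone pair toward C5, though an electron-poor carbon tends to invite such donation. The forecaster concluded that the 3-fluorophenyl member would have the lower barrier, and it guessed at the size of the gap.

Read every energy as electronic energy at ωB97M-V/def2-TZVP on geometries from B3LYP-D3(BJ)/def2-SVP in the gas phase unless the sentence names something else, and every barrier as measured from the reactant at its lowest located minimum. The blind forecast that the 3-fluorophenyl member would have the lower barrier does not hold: the barrier in electronic energy above the reactant at its lowest located minimum at ωB97M-V/def2-TZVP//B3LYP-D3(BJ)/def2-SVP in the gas phase for the 3-fluorophenyl member, 42.3 kcal/mol, is higher than that for the trifluoromethyl member, 41.1 kcal/mol. Concerning the gap, the blind forecast of 2.5 kcal/mol for the gap by which the 3-fluorophenyl member would lie below the other, both barriers taken in electronic energy above the reactant at its lowest located minimum at ωB97M-V/def2-TZVP//B3LYP-D3(BJ)/def2-SVP in the gas phase, came out 3.7 kcal/mol too large. Between the two members, the barrier in electronic energy above the reactant at its lowest located minimum at ωB97M-V/def2-TZVP//B3LYP-D3(BJ)/def2-SVP in the gas phase of the 3-fluorophenyl member lies 1.2 kcal/mol above that of the trifluoromethyl member.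

What has to be known now is how each transition state is built. By bond order is meant the Wiberg bond order in the IAO basis, by charge the IAO charge, at B3LYP-D3(BJ)/def2-SVP. Take N8-C3, the breaking bond whose nitrogen is bonded to C5. What charge sits on N8? The 3-fluorophenyl member shows a charge of -0.22 e on N8 at the transition state of the 3-fluorophenyl member, and the trifluoromethyl member shows a charge of -0.20 e on N8 at the transition state of the trifluoromethyl member. C3-C10 is the other breaking bond, and C3 stands in both: the charge on C3 at the transition state of the trifluoromethyl member, 0.22 e, is more positive than that at the transition state of the 3-fluorophenyl member, 0.18 e. And what of C10, and of the progress of the two breaking bonds? The two members are about the same in the mean share of their change in bond order that the two breaking bonds have made and the charge on C10, all at the transition state. Where on the path do the two saddle points stand? The transition state is late in both members. How evenly do the bonds change? The synchronicity at the transition state of the 3-fluorophenyl member, 1.00, is larger than that at the transition state of the trifluoromethyl member, 0.93.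

Where does the step end? The reaction energy in electronic energy between the separate, relaxed molecules of the two sides at ωB97M-V/def2-TZVP//B3LYP-D3(BJ)/def2-SVP in the gas phase for the 3-fluorophenyl member, 28.6 kcal/mol, is higher than that for the trifluoromethyl member, 24.4 kcal/mol. One check remains: what do the energies at the level of the geometries give? The barrier in electronic energy above the reactant at its lowest located minimum at B3LYP-D3(BJ)/def2-SVP in the gas phase for the trifluoromethyl member, 43.3 kcal/mol, is lower than that for the 3-fluorophenyl member, 45.4 kcal/mol.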